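Student: For the step `C[CH2:6][N:9]1[C:7](=O)[NH:4]1>>C[CH2:6][NH:4][N:9]=[C:7]=O`, what would somebody guess from the structures alone, and what does the calculation give?

Tutor: On seeing the structures, the forecaster thought of a small ring that opens while the ethyl group shifts from one ring nitrogen to the other. Let me set the drawings side by side before I go on with that reasoning. The reactant `C[CH2:6][N:9]1[C:7](=O)[NH:4]1` holds a ring of three atoms, N9, C7 and N4. N9 carries the ethyl group through C6, N4 carries a hydrogen, and C7 carries the oxygen. In the product `C[CH2:6][NH:4][N:9]=[C:7]=O` the ring is gone. C6-N9 breaks, C6-N4 forms and N4-C7 breaks. The reacting atoms C6, N9, C7 and N4 make up a ring of four atoms at the saddle point.

Now the reasoning. The forecaster argued that an alkyl group migrates poorly, since it has no low orbital and no pi system to bridge the two nitrogens. It reasoned that the arrangement of three centres around C6 would therefore be costly. The forecaster thought that the opening of the ring and the new isocyanate group would help, but that this help would be felt mostly beyond the transition state. It reasoned that the lone pair on N4 would assist the arrival of C6, and that this push would keep the barrier from climbing beyond its guess. For the geometry, the forecaster pictured C6 sitting between the two nitrogens at the transition state. It expected the N4-C7 bond to be stretched well beyond a normal single bond there. The forecaster judged that cleavage and formation would be about equally accomplished, so it expected a central transition state.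

Next, the geometry that the calculation gives. The saddle point shows lengths of 1.45 Å for N4-C7 and 2.02 Å for C6-N9 and 2.05 Å for C6-N4 at the transition state. For the bond orders a convention is needed: the charges are IAO charges and the bond orders are of Wiberg's kind, in the IAO basis, at B3LYP-D3(BJ)/def2-SVP on the data set's geometries. The two bonds to the migrating carbon come out as C6-N9 with a bond order of 0.38 at the transition state and C6-N4 with a bond order of 0.38. The ring bond that is to open appears as N4-C7 with a bond order of 0.87, and beside it stands N9-C7 with a bond order of 1.33. On how far each has come: C6-N9 has made 61% of its change in bond order, and C6-N4 has made 37% of its change in bond order. For the ring bond, N4-C7 has made 16% of its change in bond order. Over the set, on average the three forming and breaking bonds stand at 38% of their change in bond order.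

Now the energies, and their convention comes with them: the level is B3LYP-D3/TZVP in the gas phase and the energies are given in electronic energy, unless something else is named; a barrier is counted from the reactant as the data set optimised it on its own. The RGD1 data set reports no path followed from this saddle point at a DFT level; it assigned the saddle point to this reaction with a trained classifier; the energies, at B3LYP-D3/TZVP, are the set's own, and the bond orders and charges are ours, at B3LYP-D3(BJ)/def2-SVP on the set's geometries. The data set lists this step in the opposite direction: the side told here as the reactant is the one that it lists as the product, and the barrier told here is counted from the data set's own energies of the saddle point and of that side. For the climb the calculation gives a barrier in electronic energy at B3LYP-D3/TZVP in the gas phase (above the reactant as the data set optimised it on its own) that comes to 68.8 kcal/mol. Between the two sides it gives a -22.2 kcal/mol reaction energy in electronic energy at B3LYP-D3/TZVP in the gas phase (between the molecules of the two sides, each as the data set optimised it on its own). For the way back it gives a reverse barrier of 91.0 kcal/mol in electronic energy at B3LYP-D3/TZVP in the gas phase (above the product as the data set optimised it on its own).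

That leaves the verdicts, item by item. On the new bond to the migrating carbon: the blind forecast of 2.05 Å for C6-N4 at the transition state came out exactly right, which counts as a hit. On the ring bond: the forecast of 1.95 Å for N4-C7 came out 0.50 Å too long. On the look of the saddle point: the blind forecast that the transition state would be central does not hold: this is an early transition state. On the height of the climb: the blind forecast of 38.0 kcal/mol for the barrier in electronic energy at B3LYP-D3/TZVP in the gas phase (above the reactant as the data set optimised it on its own) came out 30.8 kcal/mol too low.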